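`C[Si](C)(C)[C:9]1=[CH:4][CH:1]=[CH:3][C@@H:5]1[SiH3:6]`

Two bonds are at stake in this step, Si6-C5 and Si6-C9, and the reaction as drawn names them: `C[Si](C)(C)[C:9]1=[CH:4][CH:1]=[CH:3][C@@H:5]1[SiH3:6]>>C[Si](C)(C)[C@@:9]1([SiH3:6])[CH:4]=[CH:1][CH:3]=[CH:5]1`. Si6-C5 breaks and Si6-C9 forms. On the left, Si6 is bonded to C5, the ring carbon that also carries a hydrogen, and C9, its neighbour in the five-membered ring, carries the trimethylsilyl group. On the right, C9 carries both silicon groups and C5 is a ring carbon with one hydrogen. What else has to change? The drawn double bonds are C9-C4 and C1-C3 on the left, C4-C1 and C5-C3 on the right. So C9-C4 drops to a single bond, C1-C3 drops to a single bond, C4-C1 rises to a double bond and C5-C3 rises to a double bond.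

As drawn, from left to right, this step is a [1,5]-sigmatropic shift of a silyl group around a cyclopentadiene ring.

At which level was this saddle point found? The saddle point and the minima on both sides were optimised at B3LYP-D3(BJ)/def2-SVP. The other two levels, B3LYP/6-31G(d) and ωB97X-D/6-311+G(d,p), are single points on those geometries. What does going to each of them do to the barrier, in which direction and by how much? And how high is the barrier itself at each level? Before any energy, the terms of the count: energies are given in electronic energy at B3LYP-D3(BJ)/def2-SVP in the gas phase, unless something else is named, and a barrier is counted from the reactant at its lowest located minimum.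

Start with the level whose name also begins with the same functional. In electronic energy in the gas phase, the change from B3LYP-D3(BJ)/def2-SVP to B3LYP/6-31G(d)//B3LYP-D3(BJ)/def2-SVP raises the barrier, counted from the reactant at its lowest located minimum, by 1.2 kcal/mol (this shift includes the effect of dropping the dispersion correction). Now the remaining level. In electronic energy in the gas phase, the change from B3LYP-D3(BJ)/def2-SVP to ωB97X-D/6-311+G(d,p)//B3LYP-D3(BJ)/def2-SVP moves the barrier, counted from the reactant at its lowest located minimum, by 0.1 kcal/mol, which counts as about the same.

Those are shifts only. A careful reader still has to ask for the height itself, beginning with the level of the geometries. On the geometries optimised at B3LYP-D3(BJ)/def2-SVP, the saddle point's and those of the minima on both sides, the barrier in electronic energy above the reactant at its lowest located minimum in the gas phase comes to 12.5 kcal/mol at B3LYP-D3(BJ)/def2-SVP, 13.7 kcal/mol at B3LYP/6-31G(d) and 12.4 kcal/mol at ωB97X-D/6-311+G(d,p).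

The barrier leaves one question open: how do the two sides of the reaction stand to each other? The left-hand structure has its two silicon groups on neighbouring carbons, and the right-hand structure has them on one carbon. What is the sign of the energy between them, and what is its size at each level? In the same order of levels, the step comes with a -3.8 kcal/mol reaction energy in electronic energy between the separate, relaxed molecules of the two sides at B3LYP-D3(BJ)/def2-SVP in the gas phase. Next stands a -1.6 kcal/mol reaction energy in electronic energy between the separate, relaxed molecules of the two sides at B3LYP/6-31G(d)//B3LYP-D3(BJ)/def2-SVP in the gas phase. The third entry is a -4.0 kcal/mol reaction energy in electronic energy between the separate, relaxed molecules of the two sides at ωB97X-D/6-311+G(d,p)//B3LYP-D3(BJ)/def2-SVP in the gas phase.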